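The forecaster's first thought on seeing the two structures was that the trifluoromethyl alkyne should be electron-poor and a good partner for an electron-rich chain of three nitrogens. The step as drawn is `C/[N:3]=[N+:8](\C)[N-:7]c1ccc(F)cc1.FC(F)(F)[C:1]#[CH:9]>>C[N:3]1[N:8](C)[N:7](c2ccc(F)cc2)[C:1](C(F)(F)F)=[CH:9]1`. As drawn, from left to right, this step is a 1,3-dipolar cycloaddition of an azimine to an alkyne. Partner A is `C/[N:3]=[N+:8](\C)[N-:7]c1ccc(F)cc1`, which bears N3, N7 and N8, and partner B is `[CH:9]#[C:1]C(F)(F)F`, which bears C1 and C9.

Start with what the drawing shows. N3 bears a methyl group, N8 in the middle of the chain bears the other methyl group, and N7 bears the fluorophenyl ring. N7 is drawn with the formal negative charge and N8 with the formal positive one. C1 bears the trifluoromethyl group, and C9 bears the terminal hydrogen. C9-C1 is drawn triple in partner B and double in the product, and N3-N8 is drawn double in partner A and single in the product. N3-C9 forms and N7-C1 forms, which closes a ring of five atoms: N3, N8, N7, C1 and C9.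

The forecaster judged that the loss of two pi bonds and of the separated charges should make the step strongly downhill. The forecaster reasoned that an activated dipole, a polarized alkyne and two strong new nitrogen-carbon bonds should hold the barrier down. The forecaster reasoned that C9 should be the natural electrophilic site, so N3-C9 should be well formed at the transition state. The forecaster thought that N7-C1 should stay longer, because the trifluoromethyl group should shield C1 and the aryl ring should get in the way at N7. The forecaster judged that both distances would be out of bonding range and that the transition state would be central.

Now to the saddle point in the calculation, which has a single imaginary frequency of 308i cm-1. Along the path the bonds change in one stage. N3-C9 makes up 76% of the stretching of the two forming bonds in the imaginary mode, and N7-C1 makes up 24% of the stretching of the two forming bonds in the imaginary mode.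

The optimised structure has N3-C9 measuring 2.00 Å at the transition state. The forecast of 2.15 Å for N3-C9 came out 0.15 Å too long, which counts as a hit. The other new bond comes in with N7-C1 measuring 2.34 Å. The forecast of 2.45 Å for N7-C1 came out 0.11 Å too long, which counts as a hit. For scale, the ring closes with N3-C9 measuring 1.41 Å at the product end of the path and N7-C1 measuring 1.42 Å.

A second yardstick helps here. By bond order is meant the Wiberg bond order in the IAO basis, by charge the IAO charge, at B3LYP-D3(BJ)/def2-SVP. On that yardstick the two new bonds stand at a bond order of 0.40 for N3-C9 at the transition state and a bond order of 0.24 for N7-C1. The bonds of the old framework come to a bond order of 1.29 for N3-N8, a bond order of 2.46 for C9-C1 and a bond order of 1.35 for N8-N7. N3-C9 has covered 35% of the way to its product bond order, and N7-C1 has covered 23% of the way to its product bond order. The two forming bonds have made 29% of their change in bond order on average. The blind forecast that the transition state would be central does not hold: the transition state is early.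

Charge moves between the two molecules as well. Partner A has given up 0.16 e of charge at the transition state, and partner B has taken up 0.16 e of charge at the transition state. One end of the chain shows -0.28 e on N3 at the reactant end of the path, then -0.20 e on N3 at the transition state. The opposite end shows -0.27 e on N7 at the reactant end of the path, then -0.20 e on N7 at the transition state.

Next comes the energy. For the figures ahead, what follows is electronic energy at ωB97M-V/def2-TZVP on geometries from B3LYP-D3(BJ)/def2-SVP in the gas phase wherever nothing else is named, with each barrier counted from the separated molecules. Getting both molecules into the saddle-point geometry has its price. The electronic distortion energy of partner B at B3LYP-D3(BJ)/def2-SVP in the gas phase, 12.3 kcal/mol, is larger than that of partner A, 6.4 kcal/mol. Set against that price stands an electronic interaction energy of -15.5 kcal/mol between the two distorted partners at the transition state at B3LYP-D3(BJ)/def2-SVP in the gas phase. Across the whole step the calculation gives a -69.9 kcal/mol reaction energy in electronic energy between the separate, relaxed molecules of the two sides at ωB97M-V/def2-TZVP//B3LYP-D3(BJ)/def2-SVP in the gas phase.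

Two further media were tried on the climb. Going from the gas phase to the SMD (solvation model based on density) continuum model of toluene at B3LYP-D3(BJ)/def2-SVP, in electronic energy, moves the barrier, counted from the separated molecules, by 0.4 kcal/mol, which counts as about the same. Going from the gas phase to the SMD (solvation model based on density) continuum model of acetonitrile at B3LYP-D3(BJ)/def2-SVP, in electronic energy, raises the barrier, counted from the separated molecules, by 1.3 kcal/mol.

Last comes the height of the climb itself. Keeping the structures of the saddle point and of the minima on both sides as B3LYP-D3(BJ)/def2-SVP gave them, the barrier in electronic energy above the separated molecules in the gas phase is 3.3 kcal/mol at B3LYP-D3(BJ)/def2-SVP, 6.1 kcal/mol at M06-2X/6-311+G(d,p), 5.0 kcal/mol at M06-2X/6-31G(d), 5.3 kcal/mol at ωB97X-D/def2-SVP and 8.0 kcal/mol at ωB97M-V/def2-TZVP. The blind forecast of 16.0 kcal/mol for the barrier in electronic energy above the separated molecules at ωB97M-V/def2-TZVP//B3LYP-D3(BJ)/def2-SVP in the gas phase came out 8.0 kcal/mol too high.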